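I start with the bonds in `C[C:6]1=[C:3](c2ccccc2Cl)[CH2:7][N:1]=[N:5][CH2:4]1>>C[C:6]([C:3](c1ccccc1Cl)=[CH2:7])=[CH2:4].[N:1]#[N:5]`. C7-N1 breaks. C4-N5 breaks. Those are the two bonds lost. C7-C3 rises to a double bond. C6-C4 rises to a double bond. C3-C6 drops to a single bond. N5-N1 rises to a triple bond. The ring of `C[C:6]1=[C:3](c2ccccc2Cl)[CH2:7][N:1]=[N:5][CH2:4]1` has six atoms. The chlorophenyl group stands on C3 and the methyl group on C6. Two molecules leave the step: `C=C(C)C(=C)c1ccccc1Cl` and `N#N`.

The step drawn here, read from left to right, is a retro-Diels-Alder loss of dinitrogen from a 3,6-dihydropyridazine to a diene.

So one molecule goes to two. Now I want a height. But which height? From where do I count it? Does the number move when I keep the structures and change the level of theory? Does it move when a continuum surrounds the molecule? And where does the step end? I take these in turn.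

I fix my convention: the level is ωB97M-V/def2-TZVP//B3LYP-D3(BJ)/def2-SVP in the gas phase and the energies are given in electronic energy, unless something else is named; a barrier is counted from the reactant at its lowest located minimum.

The starting point comes next. The reactant is one molecule, so I count from that molecule. The calculation finds a 14.8 kcal/mol barrier in electronic energy above the reactant at its lowest located minimum at ωB97M-V/def2-TZVP//B3LYP-D3(BJ)/def2-SVP in the gas phase. The minimum that the path reaches at its reactant end is a starting point of its own. Beside the first number I set a 14.8 kcal/mol barrier in electronic energy above the minimum at the reactant end of the path at ωB97M-V/def2-TZVP//B3LYP-D3(BJ)/def2-SVP in the gas phase.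

Now I hold the geometries still and swap the method. Keeping the structures of the saddle point and of the minima on both sides as B3LYP-D3(BJ)/def2-SVP gave them, the barrier in electronic energy above the reactant at its lowest located minimum in the gas phase is 11.7 kcal/mol at B3LYP-D3(BJ)/def2-SVP, 10.1 kcal/mol at B3LYP-D3(BJ)/def2-TZVP, 15.9 kcal/mol at PBE0-D3(BJ)/def2-SVP, 14.5 kcal/mol at PBE0-D3(BJ)/def2-TZVP and 14.8 kcal/mol at ωB97M-V/def2-TZVP.

I take each swap against the geometry's own method. One swap touches the basis set alone. Going from B3LYP-D3(BJ)/def2-SVP to B3LYP-D3(BJ)/def2-TZVP//B3LYP-D3(BJ)/def2-SVP, in electronic energy in the gas phase, lowers the barrier, counted from the reactant at its lowest located minimum, by 1.5 kcal/mol. The next swap touches the functional alone. Going from B3LYP-D3(BJ)/def2-SVP to PBE0-D3(BJ)/def2-SVP//B3LYP-D3(BJ)/def2-SVP, in electronic energy in the gas phase, raises the barrier, counted from the reactant at its lowest located minimum, by 4.3 kcal/mol. The third swap touches both. Going from B3LYP-D3(BJ)/def2-SVP to PBE0-D3(BJ)/def2-TZVP//B3LYP-D3(BJ)/def2-SVP, in electronic energy in the gas phase, raises the barrier, counted from the reactant at its lowest located minimum, by 2.8 kcal/mol.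

Last I surround the molecule with a continuum. I take one solvent through two models. Going from the gas phase to a conductor-like polarizable continuum model of acetonitrile at B3LYP-D3(BJ)/def2-SVP, in electronic energy, raises the barrier, counted from the reactant at its lowest located minimum, by 2.1 kcal/mol. Going from the gas phase to the SMD (solvation model based on density) continuum model of acetonitrile at B3LYP-D3(BJ)/def2-SVP, in electronic energy, raises the barrier, counted from the reactant at its lowest located minimum, by 3.0 kcal/mol. Then I take a second solvent, again through two models. Going from the gas phase to a conductor-like polarizable continuum model of toluene at B3LYP-D3(BJ)/def2-SVP, in electronic energy, raises the barrier, counted from the reactant at its lowest located minimum, by 1.2 kcal/mol. Going from the gas phase to the SMD (solvation model based on density) continuum model of toluene at B3LYP-D3(BJ)/def2-SVP, in electronic energy, raises the barrier, counted from the reactant at its lowest located minimum, by 1.8 kcal/mol.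

That leaves the end of the path, where the diene and dinitrogen stand apart.

The step shows a -29.6 kcal/mol reaction energy in electronic energy between the minima at the two ends of the path at B3LYP-D3(BJ)/def2-SVP in the gas phase.

The step also shows a -34.4 kcal/mol reaction energy in electronic energy between the minima at the two ends of the path at ωB97M-V/def2-TZVP//B3LYP-D3(BJ)/def2-SVP in the gas phase.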